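In the reaction as drawn, `C/[N+:1]([CH2-:5])=[CH:3]\c1ccccc1.FC(F)(F)[C:8]#[CH:6]>>C[N:1]1[CH2:5][C:8](C(F)(F)F)=[CH:6][C@H:3]1c1ccccc1`, a phenyl group sits on C3 and a trifluoromethyl group sits on C8. As drawn, from left to right, this step is a 1,3-dipolar cycloaddition of an azomethine ylide to an alkyne. The ylide, `[CH2-:5]/[N+:1](C)=[CH:3]/c1ccccc1`, is neutral overall and carries two separated formal charges: N1 has the positive one, and C5, a methylene end with two hydrogens, has the negative one. N1 also bears a methyl group and is joined to C3 by a double bond and to C5 by a single bond. C3 bears one hydrogen beside its phenyl group. The alkyne, `[CH:6]#[C:8]C(F)(F)F`, is terminal: C6 bears one hydrogen, C8 bears the trifluoromethyl group, and the two carbons share the triple bond. Two bonds form. C3-C6 joins the phenyl-bearing carbon of the ylide to the hydrogen-bearing carbon of the alkyne, and C5-C8 joins the methylene end to the carbon that bears the trifluoromethyl group. C3-N1 drops to a single bond, and C6-C8 drops to a double bond. C5-N1 is drawn as a single bond on both sides of the arrow. The methyl, phenyl and trifluoromethyl groups take part in none of these bond changes. The reacting atoms form a ring of five atoms at the saddle point. The product, `C[N:1]1[CH2:5][C:8](C(F)(F)F)=[CH:6][C@H:3]1c1ccccc1`, carries no formal charges and contains a new five-membered ring closed through N1, C5, C8, C6 and C3. C3 now bears four different substituents and is drawn as a stereocentre. Barriers from the complex of the two partners, in electronic energy, in the gas phase, on geometries optimised at B3LYP-D3(BJ)/def2-SVP. The barriers here count from the complex to which the two molecules first bind: at M06-2X/def2-TZVP it lies 7.5 kcal/mol below them, and from them the barrier would read -6.7 kcal/mol, a negative number. From M06-2X/def2-TZVP to ωB97M-V/def2-TZVP this step's barrier goes from 0.8 kcal/mol to 0.1 kcal/mol: by -0.7 kcal/mol. In its class, 137 steps computed alike, the same change comes to -0.5 kcal/mol in the median and to between -0.9 kcal/mol and -0.2 kcal/mol in eight of ten: this step lies inside that span. Add the class's median to a barrier at M06-2X/def2-TZVP: in eight of ten or more of these steps the sum lay within 0.4 kcal/mol of the barrier at ωB97M-V/def2-TZVP; on a next step of the class allow for as much. This step's own sum, 0.3 kcal/mol, misses its barrier at ωB97M-V/def2-TZVP by 0.2 kcal/mol: within the allowance; taken as it is, the barrier at M06-2X/def2-TZVP misses that at ωB97M-V/def2-TZVP by 0.7 kcal/mol; this step is itself among the 137 steps counted.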